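A: In `O=C[C:5](CCC/[CH:1]=[CH:6]/[CH:4]=[CH2:2])=[CH2:3]>>O=C[C@@:5]12CCC[C@@H:1]1[CH:6]=[CH:4][CH2:2][CH2:3]2`, C5 carries the aldehyde group, a double bond to the methylene end C3, and a chain of three methylene groups. That chain runs to C1, the substituted end of the diene unit C1, C6, C4, C2, whose other end is the methylene end C2.

B: So the diene unit and the double bond at C5 sit in one molecule. What stands on the reacting carbons besides the chain and the aldehyde group?

A: Only hydrogen. C1, C6 and C4 each bear one hydrogen, C2 and C3 each bear two, and C5 bears none.

B: Which ends join?

A: C1 pairs with C5, and C2 pairs with C3. The chain links C5 to C1, so C1-C5 closes a ring through the three methylene groups. C2-C3 closes a second ring, which also runs through C6 and C4.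

B: What does the product look like as drawn?

A: It has a six-membered ring fused to a five-membered ring. C1 and C5 are the two atoms shared by the rings, and the aldehyde group stays on C5. One carbon-carbon double bond remains, between C4 and C6, and the carbon-oxygen double bond of the aldehyde group is drawn unchanged.

B: How many bonds form?

A: Two bonds form, C1-C5 and C2-C3, and the three carbon-carbon double bonds of the reactant become the single one of the product.

B: What shape does the transition state take?

A: It is cis, with the aldehyde group s-cis to the reacting double bond C3-C5.

B: And how high is the barrier?

A: Each number in a solvent rests on single points at the gas-phase geometries, in electronic energy at B3LYP-D3(BJ)/def2-SVP, and is set against the gas phase; the barrier is counted from the minimum at the reactant end of the path; up to 0.5 kcal/mol counts as about the same. The calculation finds a barrier of 14.2 kcal/mol in the gas phase.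

B: C3 ends up as a ring methylene group next to C5 in the product.

A: With the conductor-like model, acetonitrile leaves the barrier unchanged to the tenth of a kcal/mol; toluene leaves it unchanged to the tenth of a kcal/mol: both count as about the same as in the gas phase. With SMD, acetonitrile raises the barrier by 0.2 kcal/mol; toluene lowers it by 0.1 kcal/mol: both count as about the same as in the gas phase. Which of the two continuum models is used, the conductor-like one or SMD, moves the barrier by no more than 0.5 kcal/mol for either solvent.

B: By charge is meant the IAO charge.

A: The labelled atoms as drawn are the six carbons C1, C6, C4 and C2 of the diene unit and C3 and C5 of the double bond bearing the aldehyde group; C1-C5 and C2-C3 form, C4-C6 rises to a double bond, and C2-C4, C6-C1 and C3-C5 each drop to a single bond. The labelled atoms bear about as much charge, whatever its sign, at the transition state as at the reactant end of the path. Of every 100 steps computed alike whose labelled atoms bear about as much charge, signs aside, at the transition state, acetonitrile in the conductor-like model lowers the barrier in 51, leaves it about the same in 33 and raises it in 16: this step is one of the 33 with about the same barrier; in SMD acetonitrile leaves this step's barrier about the same.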